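The first thought on seeing the structures went to the drawn step alone: `COC(=O)[C:2]1=[CH:7][C@@H:5]2[C@H](C(F)(F)F)C[C@H:6]1[O:1][C:3]2=O>>COC(=O)[C:2]1=[CH:6]C[C@@H](C(F)(F)F)[CH:5]=[CH:7]1.O=[C:3]=[O:1]`. The step drawn here, read from left to right, is a retro-Diels-Alder loss of carbon dioxide from the bicyclic adduct of a 2-pyrone and an alkene. The forecaster reasoned that the lactone bridge would leave as carbon dioxide, and that the six-membered carbocycle would open into a cyclohexadiene.

The drawing fixes the atoms involved. The reactant has two bridgeheads, C5 and C6. C5 is bonded to the carbonyl carbon C3 and C6 to the ring oxygen O1, and C3 and O1 are bonded to each other. C2 bears the ester group, and C7-C2 is the ring double bond. The carbocycle runs through C2, C7, C5, the carbon bearing the trifluoromethyl group, a methylene carbon and C6, six atoms in all. A second six-membered ring, the lactone, runs through C2, C7, C5, C3, O1 and C6. Two bonds break in the step, C5-C3 and C6-O1. C5-C7 rises to a double bond, and so does C2-C6. C7-C2 drops to a single bond, and O1-C3 rises to a double bond in the carbon dioxide.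

The forecaster pictured a six-electron pericyclic rearrangement pivoting on C7-C2. The forecaster argued that the carbon-oxygen bond was the more polarised of the two breaking bonds and the more easily heterolysed. As C6-O1 stretched, C6 should acquire allylic cation character and O1 should become part of an incipient carboxylate. The forecaster expected the stiffer carbon-carbon bond to the carbonyl carbon to lag. Both bonds were expected to stand far beyond their equilibrium lengths at the transition state, with C6-O1 the longer of the two. The stable, linear leaving fragment and the conjugation gained in the ring should make the step strongly exothermic. The forecaster reasoned that extensive bond stretching would still be needed before the new pi bonds formed. The geometry should therefore lie on the product side, and the forecaster concluded that the transition state would be late. The forecaster judged the barrier from fragmentations of rigid bicyclic lactones; it reasoned that the ester conjugation should not lower that value much.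

How far have the two breaking bonds stretched at the saddle point? This saddle point carries a single imaginary frequency of 530i cm-1. The carbon-carbon bond stretches from a C5-C3 distance of 1.53 Å at the reactant end of the path to a C5-C3 distance of 1.83 Å at the transition state, and the forecast of 2.05 Å for C5-C3 is 0.22 Å longer than the calculated value. Across the bridge, the path takes the carbon-oxygen bond from a C6-O1 distance of 1.45 Å at the reactant end of the path to a C6-O1 distance of 2.15 Å at the transition state. The forecast of 2.25 Å for C6-O1 is 0.10 Å longer than the calculated value and counts as a hit.

Bond orders give a second measure: the bond orders are of Wiberg's kind, in the IAO basis and the charges are IAO charges, at B3LYP-D3(BJ)/def2-SVP. Of the breaking pair, the bond order of C5-C3 at the transition state, 0.55, is larger than that of C6-O1, 0.28. Around the ring the saddle point has a bond order of 1.30 for C5-C7 at the transition state, a bond order of 1.38 for C2-C6 and a bond order of 1.38 for C7-C2. The departing unit shows a bond order of 1.52 for O1-C3.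

Where does the saddle point stand between the two ends of the path? Measured against those ends, C5-C3 stands at 40% of its change in bond order, and C6-O1 stands at 69% of its change in bond order. On average the two breaking bonds stand at 55% of their change in bond order. For the position of the saddle point, the blind forecast that the transition state would be late does not hold: this is a central transition state.

What of the timing within the pair? C6-O1 is further along than C5-C3 at the transition state. Along the path C5-C3 lags behind C6-O1, and along the path the bonds change in one stage. In the motion across the saddle point, of the stretching of the two breaking bonds in the imaginary mode, C5-C3 makes up 65%.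

Energies come next: the level is ωB97M-V/def2-TZVP//B3LYP-D3(BJ)/def2-SVP in the gas phase and the energies are given in electronic energy with zero-point energy, unless something else is named; a barrier is counted from the minimum at the reactant end of the path. For the overall step the calculation gives a reaction energy of -9.4 kcal/mol in electronic energy with zero-point energy between the minima at the two ends of the path at ωB97M-V/def2-TZVP//B3LYP-D3(BJ)/def2-SVP in the gas phase. Continuum solvent enters briefly. Going from the gas phase to the SMD (solvation model based on density) continuum model of acetonitrile at B3LYP-D3(BJ)/def2-SVP, in electronic energy, moves the barrier, counted from the reactant at its lowest located minimum, by 0.8 kcal/mol, which counts as about the same. Going from the gas phase to the SMD (solvation model based on density) continuum model of toluene at B3LYP-D3(BJ)/def2-SVP, in electronic energy, moves the barrier, counted from the reactant at its lowest located minimum, by 0.3 kcal/mol, which counts as about the same.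

How high is the climb itself? On the geometries optimised at B3LYP-D3(BJ)/def2-SVP, the saddle point's and those of the minima on both sides, the barrier in electronic energy with zero-point energy above the minimum at the reactant end of the path in the gas phase comes to 28.3 kcal/mol at B3LYP-D3(BJ)/def2-SVP, 27.7 kcal/mol at B3LYP-D3(BJ)/6-31G(d), 25.6 kcal/mol at B3LYP-D3(BJ)/def2-TZVP, 35.5 kcal/mol at ωB97X-D/def2-SVP and 34.5 kcal/mol at ωB97M-V/def2-TZVP. The blind forecast of 30.0 kcal/mol for the barrier in electronic energy with zero-point energy above the minimum at the reactant end of the path at ωB97M-V/def2-TZVP//B3LYP-D3(BJ)/def2-SVP in the gas phase lies 4.5 kcal/mol under the calculated value.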